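Which bonds change in the step `C1C[C:3](=[CH2:5])[C:6](=[CH2:8])C1.CC[CH:4]=[S:7]>>CC[C@H:4]1[CH2:5][C:3]2=[C:6](CCC2)[CH2:8][S:7]1`, and what separates its two sides?

The ring of reacting atoms in which the bonds change has six members, in this order: C3, C5, C4, S7, C8 and C6. As drawn, from left to right, this step is a hetero-Diels-Alder reaction of a diene with a thiocarbonyl compound.

The diene, `[CH2:5]=[C:3]1CCC[C:6]1=[CH2:8]`, is a five-membered carbon ring with a methylene group on each of two neighbouring ring atoms: C3 is double-bonded to C5, and C6 to C8. The other reactant, `CC[CH:4]=[S:7]`, is propanethial, an open-chain thioaldehyde in which C4 is double-bonded to S7. The product, `CC[C@H:4]1[CH2:5][C:3]2=[C:6](CCC2)[CH2:8][S:7]1`, is one molecule with two fused rings, a six-membered ring holding the sulfur and the five-membered carbon ring of the diene, and the two rings share C3 and C6.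

C5-C4 forms as a new carbon-carbon bond, and C8-S7 forms as a new carbon-sulfur bond. C4-S7 drops to a single bond. C5-C3 drops to a single bond, C6-C8 drops to a single bond, and C3-C6 rises to a double bond.

C5 and C8 are methylene ends, each with two hydrogens and no other group. C3 and C6 each carry a carbon of the five-membered ring. C4 carries the ethyl group and one hydrogen, and in the product it is a stereocentre, drawn in one configuration.

In this class two molecules become one; the level is B3LYP-D3(BJ)/def2-SVP in the gas phase, for geometries and harmonic frequencies too; for both reaction energies the reactant side's energy is taken off the product side's: a difference between the separate, relaxed molecules of the two sides. In electronic energy the reaction energy is -46.2 kcal/mol, with zero-point energy -41.6 kcal/mol: this step's correction comes to +4.6 kcal/mol. Every vibration keeps some energy even at absolute zero, its zero-point energy, and the correction is the change of that energy; where two molecules join, part of their translation and rotation turns into new vibrations, which add to the product side's zero-point energy. Over 30,156 computed steps of every class in which two molecules become one (up to 28 non-hydrogen atoms), the corrections centre on a median of +4.5 kcal/mol, with four in five between +3.4 kcal/mol and +5.6 kcal/mol; so the rule by the count of molecules reads, for a step of no known class: its electronic reaction energy plus 4.5 kcal/mol, with 1.1 kcal/mol as the margin. That margin comes from the classes counted, most of them cycloadditions, and holds less often outside them. For the 160 steps counted in this class alone the correction has a median of +3.9 kcal/mol and spans +3.1 kcal/mol to +4.7 kcal/mol in four cases of five; the step told here stands inside that range. For a further step of the class: add 3.9 kcal/mol to its electronic reaction energy to obtain the one with zero-point energy; margin 0.8 kcal/mol, that range's farthest reach from its median, which covers at least four in five of the counted steps; it is the correction's spread that the margin measures: how accurate the reaction energy is at this level is another matter. For this step the estimate by the count of molecules is -41.7 kcal/mol, the computed value -41.6 kcal/mol: 0.1 kcal/mol away, inside the count's margin of 1.1 kcal/mol. By the class's rule the estimate is -46.2 kcal/mol plus 3.9 kcal/mol, or -42.3 kcal/mol: a gap of 0.7 kcal/mol to the computed -41.6 kcal/mol, inside that rule's margin of 0.8 kcal/mol; here the rule by the count of molecules comes nearer.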